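Look first at what sits on the reacting atoms. In `C=C[C:3]#[N+:7][O-:1]` a vinyl group hangs on C3, and N7 stands between C3 and O1. In `C[C:8]1=[CH:6]CCCC1=O` C8 carries a methyl group and is joined to the carbonyl carbon, while C6 carries a hydrogen and a ring methylene. The product is `C=C[C:3]1=[N:7][O:1][C@@:8]2(C)C(=O)CCC[C@@H:6]12`. Which bonds are new? C3-C6 forms and O1-C8 forms. C3-N7 drops to a double bond, and C6-C8 drops to a single bond. At the transition state the reacting atoms make a ring of five.

How high would you put the climb with no computer at hand? The forecaster reasoned that the methyl group on C8 and the quaternary centre beside the carbonyl should make the alkene sluggish. It reasoned that the enone conjugation would have to be given up, so the barrier should exceed that of a simple terminal alkene. For the reaction energy, the forecaster argued that trading two pi bonds for two sigma bonds should release much energy. It thought that the lost conjugation, the quaternary centre and the ring fusion would trim that release.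

Now you need a convention: unless something else is named, an energy here is an electronic energy at ωB97M-V/def2-TZVP on geometries from B3LYP-D3(BJ)/def2-SVP in the gas phase, and a barrier is counted from the separated molecules. For this saddle point the calculation gives a barrier in electronic energy above the separated molecules at ωB97M-V/def2-TZVP//B3LYP-D3(BJ)/def2-SVP in the gas phase that comes to 13.9 kcal/mol. On the climb, the blind forecast of 14.5 kcal/mol for the barrier in electronic energy above the separated molecules at ωB97M-V/def2-TZVP//B3LYP-D3(BJ)/def2-SVP in the gas phase came out 0.6 kcal/mol too high, which counts as a hit. The product side shows a reaction energy in electronic energy between the separate, relaxed molecules of the two sides at ωB97M-V/def2-TZVP//B3LYP-D3(BJ)/def2-SVP in the gas phase that comes to -46.6 kcal/mol. The blind forecast of -40.0 kcal/mol for the reaction energy in electronic energy between the separate, relaxed molecules of the two sides at ωB97M-V/def2-TZVP//B3LYP-D3(BJ)/def2-SVP in the gas phase came out 6.6 kcal/mol too high.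

Is that one barrier the only number you can quote? Keep the geometries and change the level: the barrier in electronic energy above the separated molecules in the gas phase, always with the saddle point and the minima on both sides as optimised at B3LYP-D3(BJ)/def2-SVP, comes to 8.7 kcal/mol at B3LYP-D3(BJ)/def2-SVP, 7.5 kcal/mol at B3LYP-D3(BJ)/6-31G(d), 11.8 kcal/mol at B3LYP-D3(BJ)/def2-TZVP, 16.1 kcal/mol at ωB97X-D/def2-TZVP and 13.9 kcal/mol at ωB97M-V/def2-TZVP. Take each against the geometry's own level. With the other double-zeta basis, in electronic energy in the gas phase, the change from B3LYP-D3(BJ)/def2-SVP to B3LYP-D3(BJ)/6-31G(d)//B3LYP-D3(BJ)/def2-SVP lowers the barrier, counted from the separated molecules, by 1.2 kcal/mol. Next, in electronic energy in the gas phase, the change from B3LYP-D3(BJ)/def2-SVP to B3LYP-D3(BJ)/def2-TZVP//B3LYP-D3(BJ)/def2-SVP raises the barrier, counted from the separated molecules, by 3.1 kcal/mol. Finally, in electronic energy in the gas phase, the change from B3LYP-D3(BJ)/def2-SVP to ωB97X-D/def2-TZVP//B3LYP-D3(BJ)/def2-SVP raises the barrier, counted from the separated molecules, by 7.4 kcal/mol.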